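`CC(=O)c1cc[c:7]([O:9]/[C:2](C)=[N:3]/C)cc1`

A methyl group sits on C2 and another on N3, and O9 links C2 to C7, a carbon of a benzene ring with an acetyl group para to it: `CC(=O)c1cc[c:7]([O:9]/[C:2](C)=[N:3]/C)cc1>>CC(=O)c1cc[c:7]([N:3](C)[C:2](C)=[O:9])cc1`. As drawn, from left to right, this step is a Chapman rearrangement.

The reactant is an aryl imidate. Its benzene ring carries two groups, set para to each other: the acetyl group and, on C7, the oxygen O9. The four remaining ring carbons each carry a hydrogen and nothing else, which includes the two ring carbons next to C7. O9 has two neighbours, C7 and C2. C2 has three neighbours: O9, the carbon of its methyl group, and N3, to which it is joined by a double bond. N3 has two neighbours, C2 and its methyl carbon, and it bears no hydrogen. The molecule is neutral, with no formal charge on any atom. One molecule stands on the left and one on the right, and the two hold the same atoms.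

Four bonds change, all among C7, O9, C2 and N3. C7-N3 forms. C7-O9 breaks. O9-C2 rises to a double bond. C2-N3 drops to a single bond. The acetyl group, the ring hydrogens and both methyl groups stand unchanged on both sides as drawn.

The product is an amide: C7 now bears N3, N3 carries three carbons, namely C7, C2 and its methyl carbon, and C2 is a carbonyl carbon with O9 as its oxygen and its methyl group in place.

Both barriers are electronic energies in the gas phase, counted from the reactant at its lowest located minimum, on geometries from B3LYP-D3(BJ)/def2-SVP. Between B3LYP-D3(BJ)/def2-SVP and B3LYP-D3(BJ)/def2-TZVP this step's barrier moves by -0.2 kcal/mol: from 37.1 kcal/mol to 36.9 kcal/mol. The class's own record, 102 steps computed alike: a median move of -0.5 kcal/mol, eight of ten from -1.8 kcal/mol to +0.1 kcal/mol: this step lies inside that span. A small median move, -0.5 kcal/mol: on a next step of this class computed alike allow for 1.3 kcal/mol around the barrier at B3LYP-D3(BJ)/def2-SVP with the median added: so near the sum came to the barrier at B3LYP-D3(BJ)/def2-TZVP in eight of ten or more of these steps. Held against this step: the sum, 36.6 kcal/mol, lies 0.3 kcal/mol from the barrier at B3LYP-D3(BJ)/def2-TZVP, 36.9 kcal/mol: inside the allowance.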